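`Fc1ccc([C:3]#[N+:7][CH2-:8])cc1.C[CH:5]=[O:1]`

The bonds to be made are C3-C5 and C8-O1, and both are absent from the left side of `Fc1ccc([C:3]#[N+:7][CH2-:8])cc1.C[CH:5]=[O:1]>>C[C@H:5]1[C:3](c2ccc(F)cc2)=[N:7][CH2:8][O:1]1`.

The step drawn here, read from left to right, is a 1,3-dipolar cycloaddition of a nitrile ylide to a carbonyl group.

What are the two molecules on the left? The nitrile ylide is a chain of three heavy atoms: C3, N7 and C8. C3 carries a phenyl ring with fluorine para to it and is triply bonded to N7, which has the formal positive charge. C8 is a methylene end with the formal negative charge. The carbonyl partner is acetaldehyde: C5 bears a methyl group and one hydrogen and is doubly bonded to O1.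

What stands on the right? The product is one neutral molecule with a five-membered ring made of C5, C3, N7, C8 and O1, holding one oxygen and one nitrogen. C5 is a stereocentre as drawn, with its methyl group, its hydrogen, O1 and C3 around it. C8 is a methylene carbon between N7 and O1.

Which bonds are gone? No bond is lost outright. C5-O1 drops to a single bond, and the triple bond of the ylide stands as a double bond in the ring.

All energies are electronic energies in the gas phase; by reaction energy is meant the difference between the separate, relaxed molecules of the two sides; one set of geometries, optimised at B3LYP-D3(BJ)/def2-SVP, serves both levels.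

From M06-2X/def2-TZVP to ωB97M-V/def2-TZVP this step's reaction energy goes from -60.7 kcal/mol to -61.9 kcal/mol; that is a shift of -1.2 kcal/mol.

Among the 51 steps counted for this class, the median shift is -1.4 kcal/mol, with eight of ten between -1.8 kcal/mol and -1.0 kcal/mol; this step, one of those counted, lies inside that span.

On a further step of the class, the class's rule gives that step's reaction energy at ωB97M-V/def2-TZVP as the one at M06-2X/def2-TZVP less 1.4 kcal/mol, give or take 0.4 kcal/mol (how far that span reaches from its median); what the margin covers is the shift's spread among the counted steps, not the error of either level.

Applied to this step, the rule turns -60.7 kcal/mol into -62.1 kcal/mol (less 1.4 kcal/mol), against -61.9 kcal/mol at ωB97M-V/def2-TZVP; the two values lie 0.2 kcal/mol apart, inside the margin.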